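`Fc1c(F)c(F)c([N:1]2[C:4](c3ccccc3)=[CH:3][C:6](=[O:2])[C:10]2=[O:9])c(F)c1F`

N1 carries a pentafluorophenyl group, and its ring neighbour C4 carries a phenyl group. N1 is also bonded to C10, a carbonyl carbon bearing O9, and C10 is bonded to C6, a second carbonyl carbon bearing O2. C3, with one hydrogen, links C6 to C4 and closes a five-membered ring.

What happens to this ring? The step as drawn is `Fc1c(F)c(F)c([N:1]2[C:4](c3ccccc3)=[CH:3][C:6](=[O:2])[C:10]2=[O:9])c(F)c1F>>Fc1c(F)c(F)c(/[N:1]=[C:4](\c2ccccc2)[CH:3]=[C:6]=[O:2])c(F)c1F.[C-:10]#[O+:9]`.

As drawn, from left to right, this step is a loss of carbon monoxide from a pyrrole-2,3-dione to an imidoylketene.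

Which bonds change? N1-C10 and C10-C6 break, and C10 leaves with O9. N1-C4 rises to a double bond, C3-C4 drops to a single bond, and C6-C3 rises to a double bond.

What should this cost? The forecaster reasoned that two sigma bonds had to be largely broken before the triple bond of carbon monoxide and the new pi bonds were complete. The forecaster concluded that this debt should fix the height of the barrier.

And the far end of the path? The forecaster thought the open chain would be high in energy. It reasoned that two strong sigma bonds would be traded for pi bonds, and that the new triple bond would pay back much of that cost. It expected the reaction to be uphill.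

How high is the barrier, then? The level is ωB97M-V/def2-TZVP//B3LYP-D3(BJ)/def2-SVP in the gas phase and the energies are given in electronic energy, unless something else is named; a barrier is counted from the minimum at the reactant end of the path. The calculation finds a 38.1 kcal/mol barrier in electronic energy above the minimum at the reactant end of the path at ωB97M-V/def2-TZVP//B3LYP-D3(BJ)/def2-SVP in the gas phase.

The blind forecast of 36.0 kcal/mol for the barrier in electronic energy above the minimum at the reactant end of the path at ωB97M-V/def2-TZVP//B3LYP-D3(BJ)/def2-SVP in the gas phase was 2.1 kcal/mol too low.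

What does the same saddle point give at other levels? On the geometries optimised at B3LYP-D3(BJ)/def2-SVP, the saddle point's and those of the minima on both sides, the barrier in electronic energy above the minimum at the reactant end of the path in the gas phase comes to 38.9 kcal/mol at B3LYP-D3(BJ)/def2-SVP, 39.5 kcal/mol at M06-2X/6-31G(d), 46.3 kcal/mol at PBE0-D3(BJ)/def2-SVP and 38.1 kcal/mol at ωB97M-V/def2-TZVP.

Measured against the level of the geometries, each of the other two hybrid methods can be taken in turn. Going from B3LYP-D3(BJ)/def2-SVP to M06-2X/6-31G(d)//B3LYP-D3(BJ)/def2-SVP, in electronic energy in the gas phase, moves the barrier, counted from the minimum at the reactant end of the path, by 0.6 kcal/mol, which counts as about the same. Going from B3LYP-D3(BJ)/def2-SVP to PBE0-D3(BJ)/def2-SVP//B3LYP-D3(BJ)/def2-SVP, in electronic energy in the gas phase, raises the barrier, counted from the minimum at the reactant end of the path, by 7.4 kcal/mol.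

Where does the step lead? It ends in the open chain `O=C=C/C(=N/c1c(F)c(F)c(F)c(F)c1F)c1ccccc1` and carbon monoxide `[C-]#[O+]`.

The step has a reaction energy of 22.2 kcal/mol in electronic energy between the minima at the two ends of the path at ωB97M-V/def2-TZVP//B3LYP-D3(BJ)/def2-SVP in the gas phase.

The blind forecast of 10.0 kcal/mol for the reaction energy in electronic energy between the minima at the two ends of the path at ωB97M-V/def2-TZVP//B3LYP-D3(BJ)/def2-SVP in the gas phase was 12.2 kcal/mol too low.

The geometries' own method reports a reaction energy of 30.4 kcal/mol in electronic energy between the minima at the two ends of the path at B3LYP-D3(BJ)/def2-SVP in the gas phase.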